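`O=[C:8]=[CH:6]F.COC(=O)OC[CH:2]=[O:5]>>COC(=O)OC[C@@H:2]1[C@H:6](F)[C:8](=O)[O:5]1`

`CC[CH:6]=[C:8]=O.COC(=O)OC[CH:2]=[O:5]>>CC[C@@H:6]1[C:8](=O)[O:5][C@@H:2]1COC(=O)OC`

Read from left to right, both reactions drawn here are of one class: each is a [2+2] cycloaddition of a ketene with a carbonyl compound to a beta-lactone.

One group is exchanged between the two structures: the fluoro member has a fluorine atom on C6, and the ethyl member has an ethyl group on C6. The ketene of each member also bears one hydrogen on C6, with C6 doubly bonded to C8 and C8 doubly bonded to an oxygen atom. The aldehyde partner is identical in both members: its carbonyl carbon C2 is doubly bonded to O5 and joined through a methylene group to the oxygen of a methyl carbonate. In both reactions two bonds form, C6-C2 and C8-O5. C6-C8 drops to a single bond, and C2-O5 drops to a single bond; no bond breaks as drawn. The exchanged group stands directly on a reacting atom, C6, which gains the bond to C2. Each product is a beta-lactone, a four-membered ring of C2, C6, C8 and O5 in which C8 keeps its exocyclic oxygen, C6 holds the fluorine atom or the ethyl group, and C2 holds the methylene group with the methyl carbonate.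

One set of geometries, from B3LYP-D3(BJ)/def2-SVP, serves both levels; two barriers that lie 1.0 kcal/mol or less apart count as too close to call; the zero of both barriers is the separated molecules; the barriers are told in electronic energy, in the gas phase.

The barriers at M06-2X/def2-TZVP are 15.2 kcal/mol for the fluoro member and 23.4 kcal/mol for the ethyl member: the fluoro member has the lower one, by 8.2 kcal/mol.

At ωB97M-V/def2-TZVP, the fluoro member has a barrier of 13.7 kcal/mol and the ethyl member one of 21.9 kcal/mol; the gap is 8.2 kcal/mol, and the lower barrier is the fluoro member's.

Between M06-2X/def2-TZVP and ωB97M-V/def2-TZVP the two barriers move by -1.5 kcal/mol (the fluoro member) and -1.5 kcal/mol (the ethyl member); the gap, the ethyl member's barrier less the fluoro member's, stays at +8.2 kcal/mol: no move, to the tenth.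

Across 461 counted pairs of 357 reactions in this class, by size, the median move is 1.0 kcal/mol for a barrier and 0.2 kcal/mol for a gap, and eight gaps of ten move by 0.6 kcal/mol or less; of the 335 pairs whose gap is called at M06-2X/def2-TZVP, the order is kept at ωB97M-V/def2-TZVP by 322, turned round by none and too close to call for 13; this pair is one of those counted.

Where a further pair of the class comes in, the gap at ωB97M-V/def2-TZVP is usually found within 0.6 kcal/mol of the gap at M06-2X/def2-TZVP; a single barrier is another matter: its median move, 1.0 kcal/mol, is at least twice the gap's, 0.2 kcal/mol; these numbers leave aside how near either level comes to the truth.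

With 0.0 kcal/mol, the move of this pair's gap lies within the 0.6 kcal/mol that eight of ten keep; the pair's order holds: the fluoro member has the lower barrier at M06-2X/def2-TZVP and at ωB97M-V/def2-TZVP.

How often such an estimate holds was counted on some computed cases of the class; for further cases it may hold less often.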